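`C[C:6](=[O:5])[O:9][C@@H:2](C(=O)C(F)(F)F)[CH3:1]`

Take H1-O5, H1-C1 and C2-O9, the three bonds that have to be made and broken in `C[C:6](=[O:5])[O:9][C@@H:2](C(=O)C(F)(F)F)[CH3:1]>>C[C:6]([OH:5])=[O:9].O=C(C(F)(F)F)[CH:2]=[CH2:1]`. The step drawn here, read from left to right, is an ester pyrolysis (syn elimination of an acid from a carboxylic or carbonic ester). Which of the three is made? H1-O5 forms, and you can see that H1-C1 and C2-O9 both break. Look at the left side with me: the one reactant, `C[C:6](=[O:5])[O:9][C@H:2]([CH3:1])C(=O)C(F)(F)F`, is an acetate ester. What does C2 carry? Four things: O9 of the ester group, a hydrogen, the methyl carbon C1, and a ketone carbonyl carbon whose other neighbour is a trifluoromethyl group. C2 is a stereocentre as drawn. And C1? It is a plain methyl group, and H1 is one of its three hydrogens. Now the acetyl part: C6 bears a methyl group, a double bond to O5 and a single bond to O9, so O9 bridges C6 and C2. Which atoms take part in the step? You need H1, C1, C2, O9, C6 and O5, and at the saddle point these reacting atoms form a ring of six atoms. Three bonds change their order as drawn: C1-C2 rises to a double bond, O9-C6 rises to a double bond, and C6-O5 drops to a single bond. One molecule gives two. On the right you find acetic acid, `C[C:6](=[O:9])[OH:5]`, with the former H1 on O5 and with O9 as its carbonyl oxygen, and `[CH2:1]=[CH:2]C(=O)C(F)(F)F`, a vinyl ketone, in which the new carbon-carbon double bond joins C2, bearing one hydrogen and the ketone carbonyl carbon, to C1 as a methylene end. On geometries from B3LYP-D3(BJ)/def2-SVP throughout: electronic energies in the gas phase, with barriers from the reactant at its lowest located minimum. At B3LYP-D3(BJ)/def2-SVP this step's barrier is 47.1 kcal/mol, at ωB97M-V/def2-TZVP 52.0 kcal/mol: a move by +4.9 kcal/mol. Its class, 48 steps computed alike, has a median of +4.1 kcal/mol for that change, with eight of ten from +3.5 kcal/mol to +5.9 kcal/mol: this step lies inside that span. For a next step of this class computed alike: add the class's median to the barrier at B3LYP-D3(BJ)/def2-SVP and allow for 1.8 kcal/mol: so near the sum came to the barrier at ωB97M-V/def2-TZVP in eight of ten or more of these steps. This step's own sum, 51.2 kcal/mol, misses its barrier at ωB97M-V/def2-TZVP by 0.8 kcal/mol: within the allowance.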